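`CC/[C:4](C)=[S+:6]/[O-:9].COC(=O)[CH:8]=[CH2:2]`

The bonds of this step change in a ring of five reacting atoms at the saddle point, C4, S6, O9, C2 and C8, and the reaction that brings them there is `CC/[C:4](C)=[S+:6]/[O-:9].COC(=O)[CH:8]=[CH2:2]>>CC[C@@:4]1(C)[S:6][O:9][CH2:2][C@@H:8]1C(=O)OC`. As drawn, from left to right, this step is a 1,3-dipolar cycloaddition of a sulfine (a thiocarbonyl oxide) to an alkene.

The sulfine `CC/[C:4](C)=[S+:6]/[O-:9]` brings three of those atoms. C4 is its carbon, and it carries a methyl group and an ethyl group and no hydrogen. C4 is double-bonded to S6, which has a formal plus charge, and S6 is joined to O9, which has a formal minus charge. The reacting part of this molecule is a chain of carbon, sulfur and oxygen, with the two alkyl groups at the carbon end and a bare oxygen at the other end.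

The alkene `[CH2:2]=[CH:8]C(=O)OC`, methyl acrylate, brings the other two atoms. C8 is its inner alkene carbon, and it carries one hydrogen and the methyl ester group, attached through the carbonyl carbon. C2 is the methylene end, with two hydrogens and no other group.

Two new bonds form between the partners. C4-C8 joins the carbon with the methyl and ethyl groups to the carbon with the ester group, and O9-C2 joins the oxygen to the methylene end. C4-S6 drops to a single bond, and C8-C2 drops to a single bond. S6-O9 is drawn as a single bond on both sides of the arrow. The formal charges of the sulfine are gone in the product `CC[C@@]1(C)SOC[C@@H]1C(=O)OC`.

Walking round the product ring, one meets C4, S6, O9, C2 and C8 in turn, and C8 is joined back to C4. Sulfur and oxygen are neighbours in it. The methyl and ethyl groups on C4 stand next to the ester group on C8, and C2 carries only its two hydrogens. C4 and C8 are both stereocentres in the product as drawn. The saddle point of this step has the exo shape, with the ester's carbonyl group turned s-trans to the C8-C2 double bond.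

At B3LYP-D3(BJ)/def2-SVP in the gas phase: electronic energies, counted from the complex of the two partners; a bond's progress is the share made of its change in Wiberg bond order between the path's two ends. The barrier comes to 17.0 kcal/mol, the reaction energy to -27.0 kcal/mol. The saddle point in numbers: C4-C8 2.41 Å (bond order 0.29) and O9-C2 1.95 Å (bond order 0.45). 38%: so far, on the mean, the two forming bonds have come at the saddle point; over 299 steps of the class, computed alike, the median is 37%, and the middle eight tenths run from 33% to 39%: this step lies at the upper edge of that span, within a point of its end. Halved at the median of their reaction energies, -30.6 kcal/mol, these steps show a median of 36% at the saddle points of the more downhill half and of 38% in the other half: in this class the bonds have come less far at the saddle points of the more downhill steps; this step is of the less downhill half. Three classes, computed alike and ordered by their median reaction energies, each with that median and, behind it, the median of how far the bonds have come at its saddle points: a Diels-Alder reaction, 3,848 steps: -34.9 kcal/mol, 35%; this step's class, 299 steps: -30.6 kcal/mol, 37%; a Chugaev elimination, 42 steps: +2.6 kcal/mol, 45%. Eight of ten or more of the steps of this step's class keep within 4 points of its median; allow for as much on a next step of the class; less far the more downhill that next step is. Oxidised sulfur needs a larger basis than def2-SVP. On the same geometries the more reliable ωB97M-V/def2-TZVP gives this step a barrier of 24.7 kcal/mol and a reaction energy of -23.4 kcal/mol. At ωB97M-V/def2-TZVP the median reaction energy for this step's class would be about -27 kcal/mol in place of -30.6 kcal/mol.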